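The methyl member: `C[C:1]1=[CH:5][C@@H:11]2[C:9](=O)[O:6][C@H:10]1[C:8](Br)=[CH:3]2>>C[c:1]1[cH:5][cH:11][cH:3][c:8](Br)[cH:10]1.O=[C:9]=[O:6]`

The trifluoromethyl member: `O=[C:9]1[C@@H:11]2[CH:5]=[C:1](C(F)(F)F)[C@H:10]([O:6]1)[C:8](Br)=[CH:3]2>>O=[C:9]=[O:6].FC(F)(F)[c:1]1[cH:5][cH:11][cH:3][c:8](Br)[cH:10]1`

Taken from left to right as drawn, the one reaction is a retro-Diels-Alder loss of carbon dioxide from the bicyclic adduct of a 2-pyrone and an alkyne and so is the other.

Both members share one skeleton and one halogen: on the left-hand side, the bridgehead carbons C10 and C11 are joined by three bridges, namely C1 and C5 with the double bond C5-C1, C8 and C3 with the double bond C3-C8, and O6 and the carbonyl carbon C9, which close a cyclic ester; bromine stands on C8. On the right-hand side of each reaction stand two molecules: carbon dioxide, made of C9, O6 and the carbonyl oxygen, and a benzene ring of C1, C5, C11, C3, C8 and C10. Two bonds break: C11-C9 and C10-O6. No bond appears between atoms that are unbonded on the left-hand side. O6-C9 rises to a double bond. C11-C5, C11-C3, C1-C10 and C10-C8 gain double-bond character, and C5-C1 and C3-C8, drawn double on the left-hand side, become bonds of the benzene ring. The one change between the members is the group on C1: the methyl member carries a methyl group there, the trifluoromethyl member a trifluoromethyl group. On the left-hand side this group stands on a carbon of the C5-C1 double bond, next to C10, an end of the breaking C10-O6 bond. On the right-hand side it stands on the benzene ring, on the carbon next to C10 and C5; carbon dioxide carries none of it.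

One definition serves both members: right-hand side less left-hand side, taken between the separate, relaxed molecules of the two sides; the level B3LYP-D3(BJ)/def2-SVP and electronic energy are common to the four reaction energies; a difference of 1.0 kcal/mol or less is too close to call; above that, the lower reaction energy is the more negative or less positive one; in the solvent model no structure is relaxed again: reactants and products stand as optimised in the gas phase.

For the reaction energy in the gas phase the calculation returns -47.3 kcal/mol for the methyl member and -49.0 kcal/mol for the trifluoromethyl member: a difference of 1.7 kcal/mol, and the trifluoromethyl member lies lower.

Taken in a conductor-like polarizable continuum model of toluene, the reaction energy is -45.8 kcal/mol in the methyl member's case and -47.5 kcal/mol in the trifluoromethyl member's; the difference comes to 1.7 kcal/mol, and the lower value belongs to the trifluoromethyl member.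

The trifluoromethyl member's reaction energy less the methyl member's equals the energy of an exchange on paper, in which the trifluoromethyl member's reaction runs forwards and the methyl member's backwards.

As the medium changes, the methyl member's reaction energy shifts by +1.5 kcal/mol, the trifluoromethyl member's by +1.5 kcal/mol: the difference stays at -1.7 kcal/mol, the same to the tenth.

For this class the count runs over 326 pairs, which draw on 245 reactions: a pair's difference changes by a median of 0.1 kcal/mol, against 1.6 kcal/mol for a reaction energy alone, both as sizes; in eight pairs out of ten the change is 0.3 kcal/mol or less; of 247 pairs with a lower member in the gas phase, that member is still the lower in the conductor-like model of toluene in 239, the other one in none, and the call is too close in 8; that count includes this pair.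

If a further pair from the class is to be judged, no correction is applied: the difference in the gas phase is taken over in the conductor-like model of toluene, and eight times out of ten that misses by 0.3 kcal/mol or less; the lower member stays the lower in 239 of 247 pairs that can be ranked; single reaction energies are shifted at least twice as much, 1.6 kcal/mol against 0.1 kcal/mol in the median; agreement between the two settings is counted; the accuracy of the continuum model is a separate matter.

In this pair the difference is the same to the tenth at both settings, within the rule's 0.3 kcal/mol; and the trifluoromethyl member keeps the lower reaction energy from the gas phase to the conductor-like model of toluene.

How often such an estimate holds was counted on some computed cases of the class; for further cases it may hold less often.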